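The forecaster thought at once of a four-centre fragmentation, with the hydroxyl oxygen swinging from one carbon to another. The starting material is `O=[CH:7][C@:3]1([CH2:5][OH:2])CN1`, an aziridine whose ring carbon C3 carries both an aldehyde group, with C7 as its carbon, and a hydroxymethyl group, with C5 as its carbon and O2 as its oxygen. The products are `C1N[C:3]1=[CH2:5]` and `O=[CH:7][OH:2]`. Reading the two sides against each other, O2-C7 forms, C3-C7 breaks and O2-C5 breaks, and C5-C3 rises to a double bond. The hydroxyl hydrogen stays on O2 and ends as the acid hydrogen of the second product. The reacting atoms O2, C5, C3 and C7 close a ring of four.

The forecaster reasoned that an exchange of bonds through so small a ring gets no help from the orbitals, so it expected a costly climb. It thought that nothing in the molecule would ease it. To the forecaster the aldehyde carbon was a fair target for oxygen, but it judged that a neutral hydroxyl oxygen should be a weak attacker. It reasoned that the departing carbon would have nothing to steady it, and that a double bond hanging off a three-membered ring should be a poor reward. The forecaster thought that only the stable acid product would pull the reaction forward. On geometry, the forecaster expected the new bond from O2 to C7 to be fairly well made at the top, because it pictured C7 as hungry for electrons. It guessed that the old bond from O2 to C5 would be stretched yet trailing somewhat. The forecaster judged making and breaking to be roughly midway, so it expected a central transition state.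

Now to the computed geometry, starting with the bond that has to be made. The optimised saddle point has O2-C7 measuring 1.54 Å at the transition state, against O2-C7 measuring 1.33 Å at the product end of the path. The blind forecast of 1.80 Å for O2-C7 at the transition state came out 0.26 Å too long. The bond that O2 gives up starts with O2-C5 measuring 1.41 Å at the reactant end of the path, and the saddle point shows O2-C5 measuring 2.08 Å at the transition state. For this distance, the forecast of 2.05 Å for O2-C5 came out 0.03 Å too short, which counts as a hit. The third bond of the ring, the link between the aziridine carbon and the aldehyde carbon, goes from C3-C7 measuring 1.50 Å at the reactant end of the path to C3-C7 measuring 1.73 Å at the transition state.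

Lengths tell only part of how far each bond has come, and bond orders say the rest. A word on definitions: charges are IAO charges and bond orders are Wiberg bond orders in the IAO basis. In the calculation, O2-C7 stands at 64% of its change in bond order at the transition state, and O2-C5 stands at 69% of its change in bond order. For the carbon-carbon bond, C3-C7 stands at 39% of its change in bond order. The bond between C5 and C3 carries a bond order of 1.26 for C5-C3. As for the sequence, along the path O2-C7 and O2-C5 change together, and along the path O2-C7 changes before C3-C7. The path runs in one stage. Over the whole set, the three forming and breaking bonds have made 57% of their change in bond order on average at the transition state. On where the saddle point lies along the way, the blind forecast that the transition state would be central holds: this is a central transition state.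

What remains is the cost. As a convention, what follows is electronic energy at B3LYP-D3(BJ)/def2-SVP in the gas phase wherever nothing else is named, with each barrier counted from the minimum at the reactant end of the path. The products come out with a 9.0 kcal/mol reaction energy in electronic energy between the minima at the two ends of the path at B3LYP-D3(BJ)/def2-SVP in the gas phase. Two other functionals on the same structures give a barrier of 75.7 kcal/mol in electronic energy above the minimum at the reactant end of the path at M06-2X/def2-TZVP//B3LYP-D3(BJ)/def2-SVP in the gas phase and a barrier of 73.4 kcal/mol in electronic energy above the minimum at the reactant end of the path at ωB97M-V/def2-TZVP//B3LYP-D3(BJ)/def2-SVP in the gas phase. The climb itself comes out as a barrier of 69.1 kcal/mol in electronic energy above the minimum at the reactant end of the path at B3LYP-D3(BJ)/def2-SVP in the gas phase. The blind forecast of 58.0 kcal/mol for the barrier in electronic energy above the minimum at the reactant end of the path at B3LYP-D3(BJ)/def2-SVP in the gas phase came out 11.1 kcal/mol too low.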